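`Br/[CH:9]=[CH:5]/[CH:8]=[CH2:1].O=C(C(F)(F)F)[CH:2]=[CH2:6]>>O=C(C(F)(F)F)[C@H:2]1[CH2:1][CH:8]=[CH:5][C@@H:9](Br)[CH2:6]1`

`C/[CH:9]=[CH:5]/[CH:8]=[CH2:1].O=C(C(F)(F)F)[CH:2]=[CH2:6]>>C[C@@H:9]1[CH:5]=[CH:8][CH2:1][C@H:2](C(=O)C(F)(F)F)[CH2:6]1`

The pair shown is made of two reactions of a single class: from left to right as drawn, a Diels-Alder reaction each time.

The bromo member and the methyl member share one left-hand molecule, `[CH2:6]=[CH:2]C(=O)C(F)(F)F`, in which C2 carries the trifluoroacetyl group and is double-bonded to C6. Its partner in each case is an open chain of four carbon atoms, C1, C8, C5 and C9 in that order, drawn with double bonds at C1-C8 and C5-C9. The right-hand side of each reaction is one molecule, with a ring of six carbon atoms that runs C2, C1, C8, C5, C9, C6 and back to C2. Two bonds form, C1-C2 and C9-C6, and these close the ring. C1-C8, C5-C9 and C2-C6 each drops to a single bond, and C8-C5 rises to a double bond. The one group that is changed stands on C9: a bromine atom in the bromo member, a methyl group in the methyl member. On the left-hand side it sits on the end carbon of the chain, and on the right-hand side on a ring carbon bonded to C5 and C6. In both members and on both sides, the group is attached directly to an atom whose bonds change.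

Right-hand side less left-hand side, taken between the separate, relaxed molecules of the two sides: that is either member's reaction energy; the level B3LYP-D3(BJ)/def2-SVP and the gas phase are common to the four reaction energies; the structures of reactants and products were optimised once, at B3LYP-D3(BJ)/def2-SVP, and their harmonic frequencies come from that level too; a difference of 1.0 kcal/mol or less is too close to call; above that, the lower reaction energy is the more negative or less positive one; in the free energies the temperature is 298.15 K and each molecule is an ideal gas at 1 atm; where two molecules become one, the free motion of two is traded for vibration in one, and the entropy so lost puts the reaction energy in free energy above the electronic one.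

Taken in electronic energy, the reaction energy is -46.8 kcal/mol in the bromo member's case and -44.1 kcal/mol in the methyl member's; the two differ by 2.7 kcal/mol, with the bromo member the lower.

In free energy the reaction energy of the bromo member is -27.4 kcal/mol and that of the methyl member -24.4 kcal/mol: the bromo member is lower in reaction energy by 3.0 kcal/mol.

The difference, the methyl member's reaction energy less the bromo member's, is itself a reaction energy: that of a formal exchange, the methyl member's reaction run forwards and the bromo member's run backwards.

The step from electronic energy to free energy changes the reaction energy of the bromo member by +19.4 kcal/mol and that of the methyl member by +19.7 kcal/mol; the difference between the two changes by 0.3 kcal/mol, from +2.7 kcal/mol to +3.0 kcal/mol.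

In this class, where 3,577 pairs of 3,821 reactions are counted, a reaction energy shifts by 18.9 kcal/mol in the median, a difference by 0.4 kcal/mol (sizes only); eight in ten differences change by 0.8 kcal/mol at most; a lower member is named in electronic energy in 2,301 pairs; in free energy that member stays lower in 2,071, gives way in none, and the call is too close in 230; this pair was itself counted.

If a further pair from the class is to be judged, estimate the difference in free energy by the one in electronic energy; eight times out of ten the two lie within 0.8 kcal/mol; of the 2,301 ranked pairs the ranking survives in 2,071; for a single reaction energy the median shift is 18.9 kcal/mol, two times the difference's 0.4 kcal/mol or more; the 0.8 kcal/mol reflects how the differences scatter, not how accurate the harmonic treatment is.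

This pair's own difference changes by 0.3 kcal/mol between the two settings, within the rule's 0.8 kcal/mol; the ranking is the same both times: the bromo member lies lower in electronic energy and in free energy.

How often such an estimate holds was counted on some computed cases of the class; for further cases it may hold less often.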